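The bonds to be made, in `O=c1o[cH:4][cH:3][cH:6][c:2]1C(F)(F)F.[CH:5]#[CH:7]>>O=C1O[C@H:4]2[CH:3]=[CH:6][C@:2]1(C(F)(F)F)[CH:5]=[CH:7]2`, are C2-C5 and C4-C7, and none is marked to break. Each of these new bonds joins a ring carbon of one molecule to a carbon of the other.

The step drawn here, read from left to right, is a Diels-Alder reaction of a 2-pyrone with an alkyne.

What are the two molecules? The ring molecule, `O=c1o[cH:4][cH:3][cH:6][c:2]1C(F)(F)F`, has a six-membered ring that holds one oxygen atom with a carbonyl carbon beside it. Going round the ring from that oxygen, away from the carbonyl carbon, one meets C4, C3, C6 and C2, and C2 is bonded back to the carbonyl carbon. The other molecule, `[CH:5]#[CH:7]`, is the bare alkyne: two carbons, C5 and C7, joined by a triple bond, with one hydrogen on each.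

What sits on the reacting atoms? C2 bears the trifluoromethyl group and holds no hydrogen; its ring neighbours are the carbonyl carbon and C6. C4 bears one hydrogen; its ring neighbours are the ring oxygen and C3. So the two ring atoms that take up the alkyne differ as drawn: one carries a carbon substituent and stands next to the carbonyl group, the other carries hydrogen and stands next to the ring oxygen. C5 and C7 carry nothing beyond their hydrogens, and C3 and C6, which lie between C2 and C4, carry one hydrogen each.

What becomes of the bonds already there? Drawn with alternating bonds, the ring has double bonds at C2-C6 and C3-C4, with a single bond at C6-C3. C2-C6 drops to a single bond. C3-C4 drops to a single bond. C6-C3 rises to a double bond. C5-C7 drops to a double bond.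

What does the product look like? In `O=C1O[C@H:4]2[CH:3]=[CH:6][C@:2]1(C(F)(F)F)[CH:5]=[CH:7]2`, C2 and C4 are bridgehead atoms joined by three bridges of two atoms each: C6 and C3 with their double bond, C5 and C7 with theirs, and the carbonyl carbon with the ring oxygen. The trifluoromethyl group stays on C2, and the hydrogen stays on C4.

Counted from the complex of the two partners, the energies are electronic, at B3LYP-D3(BJ)/def2-SVP in the gas phase; how far a bond has come is measured by the share made of its change in Wiberg bond order from end to end of the path. This step's barrier is 23.2 kcal/mol and its reaction energy -33.5 kcal/mol. The saddle point has C2-C5 at 2.30 Å (bond order 0.30) and C4-C7 at 2.14 Å (bond order 0.38).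

34%: so far, on the mean, the two forming bonds have come at the saddle point; over 375 steps of the class, computed alike, the median is 33%, and the middle eight tenths run from 31% to 34%: this step lies at the upper edge of that span, within a point of its end. Halved at the median of their reaction energies, -32.2 kcal/mol, these steps show a median of 32% at the saddle points of the more downhill half and of 34% in the other half: in this class the bonds have come less far at the saddle points of the more downhill steps; this step is of the more downhill half. Beside two other classes computed alike, from the most downhill on, each with its median reaction energy and the median of how far the bonds have come at its saddle points: 258 steps of the kind a 1,3-dipolar cycloaddition of a nitrone to an alkyne: -43.2 kcal/mol, 31%; this step's own class, 375 steps: -32.2 kcal/mol, 33%; 60 steps of the kind a four-centre elimination of a hydrogen halide: +14.1 kcal/mol, 50%. Eight of ten or more of the steps of this step's class keep within 2 points of its median; allow for as much on a next step of the class; less far the more downhill that next step is.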